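Which bonds change in the step `[CH:5]#[N+:1][S-:6].CC(C)C(=O)[CH:8]=[CH2:3]>>CC(C)C(=O)[C@@H:8]1[CH:5]=[N:1][S:6][CH2:3]1`, and what barrier does each of two kinds of calculation give for it?

As drawn, from left to right, this step is a 1,3-dipolar cycloaddition of a nitrile sulfide to an alkene.

The carbon end of the nitrile sulfide, C5, bears one hydrogen beside its triple bond to N1. N1 carries the formal positive charge, and S6, bonded to N1, carries the formal negative charge and has no other neighbour. In the alkene, C3 is an unsubstituted methylene end with two hydrogens. C8 bears one hydrogen and the carbonyl carbon of a ketone, whose other substituent is an isopropyl group. The carbonyl group therefore stands directly on C8, and C3 has no substituent at all.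

The chain C5, N1, S6 offers two ends and the alkene offers two carbons. As drawn, C5 pairs with C8, the carbon that bears the ketone, and S6 pairs with C3, the methylene carbon. Two bonds form: C5-C8 forms and S6-C3 forms. C5-N1 drops to a double bond, and C8-C3 drops to a single bond. The bond between nitrogen and sulfur is single on both sides of the drawing. The carbonyl group and the isopropyl group take no part in the bond changes as drawn.

What is new in the product `CC(C)C(=O)[C@@H:8]1[CH:5]=[N:1][S:6][CH2:3]1` is a five-membered ring of C8, C5, N1, S6 and C3, which carries no formal charges. C8 is now a stereocentre that bears the ketone group, and S6 now bears C3.

The geometries come from B3LYP-D3(BJ)/def2-SVP; the barriers, electronic energies in the gas phase, count from the complex of the two partners. The two molecules first bind to a complex that lies 1.3 kcal/mol below them at B3LYP/def2-SVP; from the separated molecules the saddle point stands at 8.1 kcal/mol: the barriers here count from the complex, where the climb starts. The depth of the complex is no sharp number here: in a double-zeta basis close partners borrow each other's basis functions, and that lowers both the complex and the transition state by a few kcal/mol against the separated molecules. Between B3LYP/def2-SVP and B3LYP-D3(BJ)/def2-SVP this step's barrier moves by -1.5 kcal/mol: from 9.4 kcal/mol to 7.9 kcal/mol. Of its class 667 steps are computed alike: for them that move has a median of -2.7 kcal/mol, and eight of ten lie between -3.8 kcal/mol and -1.2 kcal/mol: this step lies inside that span. In eight of ten or more of these steps the class's median, added to the barrier at B3LYP/def2-SVP, gave the barrier at B3LYP-D3(BJ)/def2-SVP to within 1.5 kcal/mol: on a next step of the class computed alike allow for that much. This step's own sum, 6.7 kcal/mol, misses its barrier at B3LYP-D3(BJ)/def2-SVP by 1.2 kcal/mol: within the allowance; without the median added the miss is 1.5 kcal/mol; this step is itself among the 667 steps counted.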